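Which bonds have to be made and which broken as you read `O=c1o[cH:4][cH:3][c:2](-c2ccccc2)[cH:7]1.CC(=O)[C:5]#[CH:6]>>CC(=O)[C:5]1=[CH:6][C@@H:4]2OC(=O)[C@H:7]1[C:2](c1ccccc1)=[CH:3]2` from left to right? The step drawn here, read from left to right, is a Diels-Alder reaction of a 2-pyrone with an alkyne. Two bonds have to be made, C7-C5 and C4-C6; the list of bonds to break is empty, and the remaining changes are changes of bond order. Take the molecules one at a time. The left-hand molecule, `O=c1[cH:7][c:2](-c2ccccc2)[cH:3][cH:4]o1`, is a six-membered ring with one ring oxygen and a carbonyl carbon next to it. Going round from that oxygen you meet C4, which carries a hydrogen, then C3, also with a hydrogen, then C2, which carries the phenyl group, then C7 with a hydrogen, and C7 is bonded to the carbonyl carbon. The four carbons C4, C3, C2 and C7 make a chain, and its two ends are the atoms that react. What does the other molecule bring? `[CH:6]#[C:5]C(C)=O` is a terminal alkyne: C5 carries an acetyl group, C6 carries a hydrogen. Which end goes where? C5 bonds to C7, and C6 bonds to C4. Now the changes of order. C7-C2 drops to a single bond, C3-C4 drops to a single bond, and C2-C3 rises to a double bond. C5-C6 goes from triple to double. What is new in the product, `CC(=O)[C:5]1=[CH:6][C@H:4]2[CH:3]=[C:2](c3ccccc3)[C@@H:7]1C(=O)O2`? An all-carbon six-membered ring runs through C2, C3, C4, C6, C5 and C7, and the ring oxygen and carbonyl carbon now bridge C4 and C7 as a cyclic ester. C4 now bears C6 beside its oxygen, C3 and hydrogen; C7 bears C5 beside its carbonyl carbon, C2 and hydrogen.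

Both barriers are electronic energies in the gas phase, counted from the separated molecules, on geometries from B3LYP-D3(BJ)/def2-SVP. 13.9 kcal/mol at B3LYP-D3(BJ)/def2-SVP, 18.8 kcal/mol at ωB97M-V/def2-TZVP: this step's barrier moves by +4.9 kcal/mol between the two. Eight of ten of the 163 steps of its class computed alike show a move between +4.0 kcal/mol and +7.1 kcal/mol, with a median of +4.7 kcal/mol: this step lies inside that span. For a next step of this class computed alike: add the class's median to the barrier at B3LYP-D3(BJ)/def2-SVP and allow for 2.4 kcal/mol: in eight of ten or more of these steps the sum lay that near the barrier at ωB97M-V/def2-TZVP. For this step too the sum came within the allowance: 18.6 kcal/mol, 0.2 kcal/mol from its barrier at ωB97M-V/def2-TZVP; without the median added the miss is 4.9 kcal/mol; this step is itself among the 163 steps counted.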